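As a synthetic chemist I start with the drawing, and the numbers can wait: `C[N+:5](=[CH2:3])[CH2-:8].CCOC(=O)C[C:9]#[CH:6]>>CCOC(=O)C[C:9]1=[CH:6][CH2:3][N:5](C)[CH2:8]1`. N5 carries a methyl group and the positive charge, and it sits between two methylene ends. C3 is tied to N5 by a double bond; C8 holds the negative charge. Each of these two carbons bears two hydrogens and has N5 as its one heavy neighbour. The alkyne has two different ends. C6 bears a hydrogen, and C9 bears the side chain, in which one methylene group stands between C9 and the ethyl ester.

As drawn, from left to right, this step is a 1,3-dipolar cycloaddition of an azomethine ylide to an alkyne.

Two bonds form. C3-C6 goes to the alkyne end with the hydrogen, and C8-C9 goes to the end with the side chain. That closes a ring of five atoms: N5, C3, C6, C9 and C8. In the drawn product C3-N5 is a single bond, C6-C9 is a double bond, and N5 carries its methyl group with no charge.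

Throughout, the charges are IAO charges and the bond orders are of Wiberg's kind, in the IAO basis. Likewise, energies are given in electronic energy at B3LYP-D3(BJ)/def2-SVP in the gas phase and a barrier is counted from the complex of the two partners, unless something else is named.

Where on the way does the transition state lie? The two forming bonds have made 17% of their change in bond order at the transition state, on average: by that measure (under 40% early, over 60% late) it is early; where it lies on the way, in per cent of the stretch, is another measure. Measured along the stretch itself, 22% of the stretch of the path in which the bonds change lies before the transition state. The atoms to watch are C3 with C6 and C8 with C9, and in the calculation at 22% of the stretch of the path in which the bonds change, the electronic energy at B3LYP-D3(BJ)/def2-SVP in the gas phase is 2.4 kcal/mol above the complex of the two partners, with C3-C6 at 2.52 Å (bond order 0.20), C8-C9 at 2.54 Å (0.18).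

How high is the climb from the complex? The calculation finds a barrier of 2.4 kcal/mol in electronic energy above the complex of the two partners at B3LYP-D3(BJ)/def2-SVP in the gas phase. Beside it stands a barrier of 3.5 kcal/mol in electronic energy above the complex of the two partners at ωB97M-V/def2-TZVP//B3LYP-D3(BJ)/def2-SVP in the gas phase.

Do C3-C6 and C8-C9 move in step, or does one bond go ahead of the other? Along the path C3-C6 and C8-C9 change together. And at the transition state, which of the two has come further? At the transition state, C3-C6 and C8-C9 are about equally far along. The path has a single stage. By what point on the stretch has each bond made half of its change? C3-C6 has made half of its change by 48% of the stretch of the path in which the bonds change, and C8-C9 has made half of its change by 49% of that stretch.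

Then, for C3-C6 and C8-C9, at 100% of the stretch of the path in which the bonds change, the electronic energy at B3LYP-D3(BJ)/def2-SVP in the gas phase is 70.7 kcal/mol below the complex of the two partners, with C3-C6 at 1.60 Å (bond order 0.97), C8-C9 at 1.58 Å (0.96). The point at 100% of that stretch is not the path's end: its energy stands 9.7 kcal/mol above the minimum at the product end of the path. The whole step comes with a reaction energy of -80.4 kcal/mol in electronic energy between the minima at the two ends of the path at B3LYP-D3(BJ)/def2-SVP in the gas phase.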